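`C[CH2:7]O[C@H:2](C)[O:3]N`

The bonds to be made and broken, C2-C7, O3-H7, C7-H7 and C2-O3, are those of the reaction `C[CH2:7]O[C@H:2](C)[O:3]N>>C[C@H:7]1O[C@@H:2]1C.N[OH:3]`. The bonds that change in this step: a carbon-carbon bond forms, a hydrogen-oxygen bond forms, a carbon-hydrogen bond breaks and a carbon-oxygen bond breaks; the members of its class, steps that start from one molecule, drawn from two public data sets and recomputed here, share this pattern. In the steps of one class the same bonds change and the same ones share an atom; the members have at most 10 non-hydrogen atoms. The reactant is a single open chain with two oxygens on C2. C7 is the methylene carbon of an ethyl group: it bears a methyl group, two hydrogens, of which H7 is one, and the oxygen that links it to C2. C2 is a stereocentre and bears a methyl group, one hydrogen, that linking oxygen and O3. O3 sits between C2 and the amino group. At C7, C7-H7 breaks, and O3-H7 forms on the oxygen that C2 gives up as C2-O3 breaks. C2-C7 forms between the two carbons that the linking oxygen already joins. At the saddle point C2, O3, H7 and C7 form a ring of four atoms. One molecule gives two. New in the first product is a ring of three atoms, an epoxide made of C2, C7 and the linking oxygen, in which C7 and C2 are both stereocentres. The second product is hydroxylamine, with the former H7 on O3. Both barriers count from the minimum at the reactant end of the path, at B3LYP-D3(BJ)/def2-SVP in the gas phase, with geometries and harmonic frequencies of that level; in this class one molecule passes through the saddle point. The energy that vibrations keep at absolute zero, the zero-point energy, differs between starting point and saddle point: that difference is added to the electronic barrier. With zero-point energy the barrier of this step reads 82.2 kcal/mol, in electronic energy 89.0 kcal/mol: they differ by the correction, -6.8 kcal/mol. Among 34 steps of this class the correction runs from -6.7 kcal/mol to -3.9 kcal/mol in four cases of five, with -5.5 kcal/mol as its median; the step told here lies under that range. The rule to carry over: electronic barrier less 5.5 kcal/mol gives the barrier with zero-point energy, within 1.6 kcal/mol for at least four in five counted steps. 89.0 kcal/mol less 5.5 kcal/mol leaves 83.5 kcal/mol; computed: 82.2 kcal/mol; the gap, 1.3 kcal/mol, lies inside the margin; the margin is the longer of that range's two sides from the median, so a step beyond the end nearer the median can still lie inside it.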